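The reactant `CC(=O)[C@@]1(C)C[C@H:7]2[CH:2]=[N:5][C@:1]1(C)[N:9]=[N:8]2` is a bridged bicycle. C1 carries a methyl group and is bonded to a quaternary carbon that holds a second methyl group and an acetyl group. C7 carries a hydrogen and is bonded to a methylene group, which links it to that quaternary carbon. C2 carries a hydrogen, is bonded to C7 and is joined to N5 by a double bond; N5 is bonded to C1. The third bridge is a pair of nitrogens: N9 sits on C1, N8 sits on C7, and a double bond joins them.

The reaction removes this nitrogen bridge. C1-N9 breaks, N8-C7 breaks, and N9-N8 rises to a triple bond. A molecule of dinitrogen leaves. What stays behind is `CC(=O)[C@@]1(C)C[CH:7]=[CH:2][N:5]=[C:1]1C`, a six-membered ring. In it, C1-N5 rises to a double bond, C2-N5 drops to a single bond, and C7-C2 rises to a double bond.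

How high does the saddle point of this step lie above the reactant? Does that height stay one number when the kind of energy changes, and which way does each change go?

The height needs a convention: barriers are counted from the reactant at its lowest located minimum; unless something else is named they are given in electronic energy, in the gas phase, at ωB97M-V/def2-TZVP//B3LYP-D3(BJ)/def2-SVP. On that footing, the step has a 10.0 kcal/mol barrier in electronic energy above the reactant at its lowest located minimum at ωB97M-V/def2-TZVP//B3LYP-D3(BJ)/def2-SVP in the gas phase.

What does the zero-point energy do to this figure? The calculation assigns the step an 8.1 kcal/mol barrier in electronic energy with zero-point energy above the reactant at its lowest located minimum at ωB97M-V/def2-TZVP//B3LYP-D3(BJ)/def2-SVP in the gas phase. Going from electronic energy to electronic energy with zero-point energy at B3LYP-D3(BJ)/def2-SVP in the gas phase lowers the barrier, counted from the reactant at its lowest located minimum, by 1.9 kcal/mol.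

Enthalpy is the next kind of energy to ask about. Here the step has an 8.4 kcal/mol barrier in enthalpy above the reactant at its lowest located minimum at ωB97M-V/def2-TZVP//B3LYP-D3(BJ)/def2-SVP in the gas phase. Going from electronic energy to enthalpy at B3LYP-D3(BJ)/def2-SVP in the gas phase lowers the barrier, counted from the reactant at its lowest located minimum, by 1.6 kcal/mol.

One further kind of energy comes next, and for it the step has a 7.8 kcal/mol barrier in free energy (harmonic, 1 atm) above the reactant at its lowest located minimum at ωB97M-V/def2-TZVP//B3LYP-D3(BJ)/def2-SVP in the gas phase. Going from electronic energy to free energy (harmonic, 1 atm) at B3LYP-D3(BJ)/def2-SVP in the gas phase lowers the barrier, counted from the reactant at its lowest located minimum, by 2.2 kcal/mol. The free energy of activation is the difference in free energy between the saddle point and the reactant at a given temperature and standard state, and it is the quantity that enters the rate constant in transition state theory.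

What happens when the treatment after Grimme takes the place of the harmonic one? Treated that way, the step has a 7.8 kcal/mol barrier in free energy (low modes after Grimme, 1 atm) above the reactant at its lowest located minimum at ωB97M-V/def2-TZVP//B3LYP-D3(BJ)/def2-SVP in the gas phase, and going from electronic energy to free energy (low modes after Grimme, 1 atm) at B3LYP-D3(BJ)/def2-SVP in the gas phase lowers the barrier, counted from the reactant at its lowest located minimum, by 2.1 kcal/mol.

The standard state is the remaining choice. How does the barrier respond to the molar standard state? The harmonic treatment gives a 7.8 kcal/mol barrier in free energy (harmonic, 1 M) above the reactant at its lowest located minimum at ωB97M-V/def2-TZVP//B3LYP-D3(BJ)/def2-SVP in the gas phase, and the treatment after Grimme gives a 7.8 kcal/mol barrier in free energy (low modes after Grimme, 1 M) above the reactant at its lowest located minimum at ωB97M-V/def2-TZVP//B3LYP-D3(BJ)/def2-SVP in the gas phase.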